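Start with what sits on the reacting atoms. In `O=C(Oc1ccccc1)[CH:7]=[CH2:4]` the alkene carbon C7 carries the ester group, whose single-bonded oxygen bears a phenyl ring, and its neighbour C4 is a methylene end with two hydrogens. In `[N-:5]=[N+:2]=[O:8]` you have a chain of three atoms: N5 at one end with a formal negative charge, N2 in the middle with a formal positive charge, and O8 at the other end.

What can these two do? Each end of the chain has to bond to one alkene carbon, and a ring of five atoms closes. There are two ways to pair the ends with the carbons, and each way has a name. On the substituted carbon at nitrogen path, `[N-:5]=[N+:2]=[O:8].O=C(Oc1ccccc1)[CH:7]=[CH2:4]>>O=C(Oc1ccccc1)[C@H:7]1[N:5]=[N:2][O:8][CH2:4]1`, O8-C4 forms and N5-C7 forms, which leaves the ester group on the ring carbon bound to nitrogen. On the substituted carbon at oxygen path, `[N-:5]=[N+:2]=[O:8].O=C(Oc1ccccc1)[CH:7]=[CH2:4]>>O=C(Oc1ccccc1)[C@@H:7]1[O:8][N:2]=[N:5][CH2:4]1`, O8-C7 forms and N5-C4 forms, which leaves the ester group on the ring carbon bound to oxygen. On either path C4-C7 drops to a single bond and O8-N2 drops to a single bond.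

Which pairing would you bet on, from these structures alone? The forecaster reasoned that the filled orbital of the chain would combine with the empty orbital of the alkene. It reasoned that the filled orbital would have its largest coefficient on N5, which is probably mistaken, as the usual picture of nitrous oxide puts it on O8, and that the empty one would have its largest on C4. On that premise, the forecaster thought that matching large to large would put N5 on C4 and O8 on C7. The forecaster argued that the carbon-oxygen bond would form at the carbon next to the ester, mistaking it for the one better able to carry positive character, when the ester in fact makes C4 the electrophilic carbon. On the rival path it expected a mismatched orbital pairing. The forecaster expected that the substituted carbon at oxygen path would have the lower barrier.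

The energies come next: the level is ωB97M-V/def2-TZVP//B3LYP-D3(BJ)/def2-SVP in the gas phase and the energies are given in electronic energy, unless something else is named; a barrier is counted from the separated molecules. The blind forecast that the substituted carbon at oxygen path would have the lower barrier does not hold: the barrier in electronic energy above the separated molecules at ωB97M-V/def2-TZVP//B3LYP-D3(BJ)/def2-SVP in the gas phase on the substituted carbon at nitrogen path, 26.7 kcal/mol, and that on the substituted carbon at oxygen path, 27.6 kcal/mol, are about the same.

How far have the bonds come at each transition state? To follow them you need a measure: the bond orders are of Wiberg's kind, in the IAO basis, at B3LYP-D3(BJ)/def2-SVP. Both transition states share one shape: the reacting atoms form a ring of five atoms, and the ester carbonyl group is s-cis to the reacting C4-C7 double bond. Begin with the substituted carbon at nitrogen path, where you watch the new bonds O8-C4 and N5-C7. O8-C4 has made 44% of its change in bond order at the transition state of the substituted carbon at nitrogen path, and N5-C7 has made 43% of its change in bond order. Now cross to the substituted carbon at oxygen path, where the new bonds are O8-C7 and N5-C4. O8-C7 has made 34% of its change in bond order at the transition state of the substituted carbon at oxygen path, and N5-C4 has made 51% of its change in bond order. At the transition state of the substituted carbon at oxygen path, N5-C4 is further along than O8-C7.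

Put the two barriers side by side. The barrier in electronic energy above the separated molecules at ωB97M-V/def2-TZVP//B3LYP-D3(BJ)/def2-SVP in the gas phase of the substituted carbon at oxygen path and that of the substituted carbon at nitrogen path lie 0.9 kcal/mol apart, which counts as about the same. The substituted carbon at nitrogen path and the substituted carbon at oxygen path lie too close to name a winner.

What separates the two saddle points, then? How much bond making has each one done? The mean share of their change in bond order that the two forming bonds have made at the transition state of the substituted carbon at nitrogen path, 44%, and that at the transition state of the substituted carbon at oxygen path, 43%, are about the same. And how evenly is that share split between the two new bonds? The synchronicity at the transition state of the substituted carbon at nitrogen path, 0.99, is larger than that at the transition state of the substituted carbon at oxygen path, 0.81. Where does each transition state sit on its path? The transition state is central in both paths.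

What about the ring products, set against the starting molecules? The reaction energy in electronic energy between the separate, relaxed molecules of the two sides at ωB97M-V/def2-TZVP//B3LYP-D3(BJ)/def2-SVP in the gas phase on the substituted carbon at nitrogen path, -8.4 kcal/mol, and that on the substituted carbon at oxygen path, -9.1 kcal/mol, are about the same. One last question: what do the barriers look like with the method that supplied the geometries? The barrier in electronic energy above the separated molecules at B3LYP-D3(BJ)/def2-SVP in the gas phase on the substituted carbon at nitrogen path, 23.3 kcal/mol, and that on the substituted carbon at oxygen path, 23.3 kcal/mol, are about the same.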